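In `C[C:5](=O)[OH:8].CC(N)=[C:4]=[NH:1]>>C/C(N)=[C:4](\[NH:1][C:5](C)=O)[OH:8]`, which bonds are made and broken, and how does the barrier of this step come out in two kinds of calculation?

Two bonds have to form, N1-C5 and C4-O8; C5-O8 breaks, and N1-C4 drops to a single bond. The steps classed with this one are steps that start from two molecules, taken from a public data set and computed anew; they share one pattern of bonds with it: a carbon-nitrogen bond forms, a carbon-oxygen bond forms, a carbon-oxygen bond breaks and a carbon-nitrogen double bond becomes a single bond. The class takes in which changing bonds share an atom and leaves out all else in a structure; in size the members go up to 10 non-hydrogen atoms.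

Let us take the molecules in turn. One is acetic acid: C5 is its carboxyl carbon, and it bears a methyl group, a carbonyl oxygen and the hydroxyl oxygen O8. The other molecule is a ketenimine, with two cumulated double bonds at C4. One of them runs to the nitrogen N1, which bears a hydrogen. The other runs to a carbon that bears a methyl group and an amino group. C4 itself carries no hydrogen. At the saddle point the reacting atoms N1, C4, O8 and C5 form a ring of four atoms. In the product N1 is an amide nitrogen, bearing the acetyl group and its hydrogen. C4 is now an enol carbon, bearing the hydroxyl group on O8 as well as N1, with its double bond to the carbon that has the methyl and amino groups.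

On geometries from B3LYP-D3(BJ)/def2-SVP throughout: electronic energies in the gas phase, with barriers from the separated molecules. From B3LYP-D3(BJ)/def2-SVP to ωB97M-V/def2-TZVP this step's barrier goes from 41.0 kcal/mol to 45.5 kcal/mol: by +4.5 kcal/mol. That move has a median of +4.3 kcal/mol in its class (70 steps computed alike) and runs from +2.3 kcal/mol to +7.9 kcal/mol in eight of ten: this step lies inside that span. For a next step computed alike expect the barrier at ωB97M-V/def2-TZVP within 3.6 kcal/mol of its barrier at B3LYP-D3(BJ)/def2-SVP plus the class's median: in the class itself that held for eight of ten or more of the steps. Two distances for this step: 4.5 kcal/mol between its barriers at B3LYP-D3(BJ)/def2-SVP and at ωB97M-V/def2-TZVP as they stand, 0.2 kcal/mol once the median is added (45.3 kcal/mol): the latter is within the allowance. The 70 steps counted include this step.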